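How close can someone get to this barrier and this transition state with only the structures in hand?

Let us start with what the forecaster could see and what it could not. It saw the structures, the bonds that change, the level and the medium. It saw no number from the calculation. You and I should stand where it stood and read the drawing. The step as drawn runs `C[Se@:6](=[O:5])[C:2](C)(C)[CH2:8]C(F)(F)F>>C[Se:6][OH:5].C[C:2](C)=[CH:8]C(F)(F)F`. As drawn, from left to right, this step is a selenoxide syn elimination.

Read it atom by atom. Se6 carries O5, a methyl group and C2. C2 bears two methyl groups and is joined to C8. C8 carries the trifluoromethyl group and H8. Going to the right, H8-O5 forms, H8-C8 breaks, C2-Se6 breaks, Se6-O5 drops to a single bond and C8-C2 rises to a double bond.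

Now follow the forecaster's thinking. The forecaster reasoned that the heavily substituted C2 should have a weak bond to Se6. It expected the trisubstituted alkene to help the cleavage as well. The forecaster argued that the trifluoromethyl group on C8 would make H8 more acidic. The forecaster judged that the same group's cost to the alkene should weigh less on the barrier than that acidity. The forecaster concluded that these effects should bring the barrier down, and it put a firm figure on it. The forecaster expected H8-C8 to be well stretched at the saddle because of the acidity. It expected C2-Se6 to be lengthened there as well, and it gave a figure for each bond. The forecaster pictured the saddle as central.

Now we leave the drawing and follow the calculation, one bond at a time. Take H8-C8: the path starts with H8-C8 at 1.10 Å at the reactant end of the path and arrives at H8-C8 at 1.33 Å at the transition state. The forecast of 1.35 Å for H8-C8 proved 0.02 Å too long, which counts as a hit. Next comes the bond to selenium: the path starts with C2-Se6 at 2.06 Å at the reactant end of the path and arrives at C2-Se6 at 2.51 Å at the transition state. The forecast of 2.35 Å for C2-Se6 proved 0.16 Å too short. The remaining drawn bond is read toward the other end: the structure holds H8-O5 at 1.28 Å, and the path ends with H8-O5 at 0.97 Å at the product end of the path. The optimised structure also has an angle H8-C8-C2-Se6 of 1° at the transition state.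

We need a yardstick for the next question. By bond order is meant the Wiberg bond order in the IAO basis, by charge the IAO charge, at B3LYP-D3(BJ)/def2-SVP. How far have the bonds come, then? The three drawn changes carry an H8-O5 bond order of 0.41 at the transition state, an H8-C8 bond order of 0.48 and a C2-Se6 bond order of 0.45. The link between the two carbons shows a C8-C2 bond order of 1.25. Selenium is worth reading at both ends, with 1.05 e on Se6 at the reactant end of the path and 0.70 e on Se6 at the transition state. Its oxygen goes with -0.87 e on O5 at the reactant end of the path and -0.71 e on O5 at the transition state. On average the three forming and breaking bonds stand at 45% of their change in bond order, and the step has a synchronicity of 0.97 at the transition state. Along the path the bonds change in one stage, and along the path H8-O5 and H8-C8 change together. The blind forecast that the transition state would be central holds: the transition state is central.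

One question is left, and that is the height of the climb. Unless the sentence names something else, read every energy as electronic energy at ωB97M-V/def2-TZVP on geometries from B3LYP-D3(BJ)/def2-SVP in the gas phase and every barrier as measured from the reactant at its lowest located minimum. Between the two sides of the reaction stands a reaction energy of 1.9 kcal/mol at ωB97M-V/def2-TZVP//B3LYP-D3(BJ)/def2-SVP in the gas phase, in electronic energy, between the separate, relaxed molecules of the two sides. Now for the climb itself. Level after level on the same structures (the saddle point and the minima on both sides, from B3LYP-D3(BJ)/def2-SVP), the barrier in electronic energy above the reactant at its lowest located minimum in the gas phase reads 15.8 kcal/mol at B3LYP-D3(BJ)/def2-SVP, 17.8 kcal/mol at B3LYP/6-31G(d), 17.4 kcal/mol at PBE0-D3(BJ)/def2-SVP, 19.7 kcal/mol at PBE0-D3(BJ)/def2-TZVP and 23.2 kcal/mol at ωB97M-V/def2-TZVP. The blind forecast of 17.0 kcal/mol for the barrier in electronic energy above the reactant at its lowest located minimum at ωB97M-V/def2-TZVP//B3LYP-D3(BJ)/def2-SVP in the gas phase proved 6.2 kcal/mol too low.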